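Take the labels in this reaction and look for the bonds that have to be made and broken: `CC(C)(C)[C@H]1[C@H]([N+](=O)[O-])[C@@H:9]2[CH:7]=[N:4][C@H:6]1[N:8]=[N:1]2>>CC(C)(C)[C@H]1[C@H]([N+](=O)[O-])[CH:9]=[CH:7][N:4]=[CH:6]1.[N:1]#[N:8]`. As drawn, from left to right, this step is a retro-Diels-Alder loss of dinitrogen from the bicyclic adduct of an azine and an alkene. Which bonds break? C9-N1 and N8-C6, the two links that tie the nitrogen pair to the carbon skeleton. Which bonds are made between atoms that were apart? None: every change beyond those two breaks lies in a bond that is already there.

Now look at the reactant. You can read C9 and C6 as its bridgeheads, each carrying one hydrogen, with three bridges of two atoms running between them. One bridge is N1 and N8, joined by a double bond, with N1 on C9 and N8 on C6. The second is C7 and N4, also joined by a double bond, with C7 on C9 and N4 on C6. The third is a pair of saturated carbons: the one attached to C9 bears the nitro group, and the one attached to C6 bears the tert-butyl group.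

What is new on the product side? The bicycle has opened to a single six-membered ring with N4 as its one nitrogen. In that ring C9-C7 rises to a double bond, C6-N4 rises to a double bond and N4-C7 drops to a single bond, and C9, C7 and C6 each bear one hydrogen. N1-N8 rises to a triple bond and leaves as free dinitrogen.

Barriers from the reactant at its lowest located minimum, in electronic energy, in the gas phase, on geometries optimised at B3LYP-D3(BJ)/def2-SVP. From B3LYP/def2-SVP to B3LYP-D3(BJ)/def2-SVP this step's barrier goes from 7.2 kcal/mol to 7.4 kcal/mol: by +0.2 kcal/mol. Over 376 steps of the class, computed alike, that change has a median of +0.3 kcal/mol; its middle eight tenths run from +0.1 kcal/mol to +0.6 kcal/mol: this step lies inside that span. The class's median move is small, +0.3 kcal/mol, so it is the allowance that counts; for a next step of this class computed alike, add the class's median to its barrier at B3LYP/def2-SVP and allow 0.3 kcal/mol either way for the barrier at B3LYP-D3(BJ)/def2-SVP: eight of ten or more of the counted steps lay inside. This step's own barriers, 7.2 kcal/mol at B3LYP/def2-SVP and 7.4 kcal/mol at B3LYP-D3(BJ)/def2-SVP, differ by 0.2 kcal/mol; the sum with the median, 7.5 kcal/mol, is 0.1 kcal/mol off, within the allowance. This step does not belong to the 376 steps counted.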